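`C[C@@H:4]([OH:7])[C@@H:3](O)[CH:9]=O`

What must happen to O7-C9, C3-C9 and C4-O7 in `C[C@@H:4]([OH:7])[C@@H:3](O)[CH:9]=O>>C/[CH:4]=[CH:3]/O.O=[CH:9][OH:7]`? The class of this step gathers steps that start from one molecule, drawn from two public data sets and recomputed alike, in each of which, as here, a carbon-oxygen bond forms, a carbon-carbon bond breaks, a carbon-oxygen bond breaks and a carbon-carbon single bond becomes a double bond. The class takes in which changing bonds share an atom and leaves out all else in a structure; in size the members go up to 10 non-hydrogen atoms.

What is the starting molecule? It is one open chain of four carbons, with an aldehyde at one end and a methyl group at the other. C9 is the aldehyde carbon, bearing a hydrogen and a doubly bonded oxygen. C3, its neighbour in the chain, is a stereocentre with a hydroxyl group and a hydrogen. C4, bonded to C3, is a stereocentre too, with the methyl group, a hydrogen and O7, the oxygen of the second hydroxyl group.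

Which bonds change? C4-O7 breaks and O7-C9 forms, and the hydroxyl group passes from C4 to the aldehyde carbon. C3-C9 breaks, which takes the aldehyde carbon off the chain, and C4-C3 rises to a double bond. At the saddle point the reacting atoms C3, C4, C9 and O7 form a ring of four atoms.

What comes out? Two molecules do. C9 ends up in formic acid, `O=[CH:9][OH:7]`, now bearing O7 as well. The three-carbon remainder is an enol, `C/C=C/O`, with its new double bond drawn with the methyl group trans to the hydroxyl group.

Electronic energies in the gas phase, barriers from the minimum at the reactant end of the path; both levels on geometries from B3LYP-D3(BJ)/def2-SVP. Between B3LYP/def2-SVP and B3LYP-D3(BJ)/def2-SVP this step's barrier moves by -0.1 kcal/mol: from 54.7 kcal/mol to 54.6 kcal/mol. That move has a median of -0.1 kcal/mol in its class (343 steps computed alike) and runs from -0.8 kcal/mol to +0.4 kcal/mol in eight of ten: this step lies inside that span. A small median move, -0.1 kcal/mol: the allowance is what to mind; what carries over to a next step computed alike is the barrier at B3LYP/def2-SVP plus the class's median, with an allowance of 0.7 kcal/mol, as an estimate of the barrier at B3LYP-D3(BJ)/def2-SVP: eight of ten or more of the counted steps lay inside. Taken as it is, this step's barrier at B3LYP/def2-SVP misses the one at B3LYP-D3(BJ)/def2-SVP by 0.1 kcal/mol; the class's median added gives a sum of 54.6 kcal/mol, 0.0 kcal/mol away: within the allowance. The 343 steps counted include this step.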